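The 1,3-dioxolan-2-yl member: `CO[C:9]1=[N:8][C@H:7](C2OCCO2)[CH2:6]1>>CO[C:9](/[N:8]=[CH:7]/C1OCCO1)=[CH2:6]`. The 4-chlorophenyl member: `CO[C:9]1=[N:8][C@H:7](c2ccc(Cl)cc2)[CH2:6]1>>CO[C:9](/[N:8]=[CH:7]/c1ccc(Cl)cc1)=[CH2:6]`. One class holds both reactions shown: taken from left to right as drawn, either one is a four-electron ring opening of a 1-azetine.

The 1,3-dioxolan-2-yl member and the 4-chlorophenyl member share the same core on the left-hand side: a four-membered ring of C6, C7, N8 and C9, with a methoxy group on C9 and a double bond between C9 and N8. On the right-hand side of both, that ring is gone and an open chain stands in its place, with a methylene end at C6 and the atoms in the order C6, C9, N8, C7. C6-C7 is lost. C6-C9 rises to a double bond. N8-C7 rises to a double bond. C9-N8 drops to a single bond.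

The one group that is changed sits on C7, on both sides, and so stands directly on an atom whose bonds change. In the 1,3-dioxolan-2-yl member it is a five-membered ring with two oxygens, bound to C7 through the carbon between those oxygens. In the 4-chlorophenyl member it is a benzene ring bound to C7 through one ring carbon, with chlorine on the carbon opposite.

The four numbers rest on the structures optimised at B3LYP-D3(BJ)/def2-SVP; the reaction energies compared are electronic ones, for the gas phase; lower means more negative or less positive, and a lower member is named only where the two differ by more than 1.0 kcal/mol; one definition serves both members: right-hand side less left-hand side, taken between the reactant and the product, each at its lowest located minimum. At M06-2X/def2-TZVP the reaction energy of the 1,3-dioxolan-2-yl member is 7.0 kcal/mol and that of the 4-chlorophenyl member -1.6 kcal/mol: the 4-chlorophenyl member is lower in reaction energy by 8.6 kcal/mol. At ωB97M-V/def2-TZVP, 9.1 kcal/mol is computed as the reaction energy of the 1,3-dioxolan-2-yl member, 1.1 kcal/mol as that of the 4-chlorophenyl member; the 4-chlorophenyl member's reaction energy is the lower of the two, by 8.0 kcal/mol. Subtracting the 1,3-dioxolan-2-yl member's reaction energy from the 4-chlorophenyl member's gives the energy of a formal exchange: the 4-chlorophenyl member's reaction forwards, the 1,3-dioxolan-2-yl member's backwards. The step from M06-2X/def2-TZVP to ωB97M-V/def2-TZVP changes the reaction energy of the 1,3-dioxolan-2-yl member by +2.1 kcal/mol and that of the 4-chlorophenyl member by +2.7 kcal/mol; the difference was -8.6 kcal/mol and becomes -8.0 kcal/mol: a change of 0.6 kcal/mol. For this class the count runs over 399 pairs, which draw on 336 reactions: this change of level shifts a reaction energy by 2.1 kcal/mol and the difference within a pair by 0.2 kcal/mol, median sizes; in eight pairs out of ten the difference changes by at most 0.6 kcal/mol; a lower member can be named at M06-2X/def2-TZVP in 296 pairs: at ωB97M-V/def2-TZVP the same member is lower in 273, the other in none, and the call is too close in 23; that count includes this pair. In the case of one more pair from this class, the difference at M06-2X/def2-TZVP serves as the estimate at ωB97M-V/def2-TZVP, to within 0.6 kcal/mol eight times out of ten; of the 296 ranked pairs the ranking survives in 273; the 0.2 kcal/mol of a difference compares with 2.1 kcal/mol for a reaction energy on its own: at least double; the accuracy of either level is not what these counts test. This pair's own difference changes by 0.6 kcal/mol between the two settings, within the rule's 0.6 kcal/mol; the 4-chlorophenyl member stays the lower member, at M06-2X/def2-TZVP and at ωB97M-V/def2-TZVP.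

How often such an estimate holds was counted on some computed cases of the class; for further cases it may hold less often.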